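A: On seeing the structures, the forecaster thought of a ring folding into a bicycle. The starting material is `O[c:1]1[cH:6][nH][c:2](O)[c:4]1O`, a five-membered ring with one nitrogen and three hydroxyl groups, and the product is `OC1=C(O)C2(O)NC12`.

B: What has to happen, read off the drawings alone?

A: C2-C6 forms across the ring. C2 and C6 are the two carbons next to nitrogen, so the new bond closes a three-membered ring that contains the nitrogen, fused to a four-membered ring of carbons. C2-C4 drops to a single bond, C4-C1 rises to a double bond, and C1-C6 drops to a single bond. The product keeps one double bond between carbons.

B: And how did the forecaster get from there to a height?

A: The forecaster reasoned that the stabilization of the cyclic conjugated ring would be given up entirely. It reasoned that fusing two small rings would cost a great deal on top of that. The hydroxyl groups were expected to give no help to the forming bond. The forecaster concluded that the product should lie high above the reactant, and that the barrier should stand only a small step above that reaction energy.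

B: Then the look of the saddle point came from the same argument?

A: Yes. The forecaster argued that a product so costly should lend its shape to the transition state. It expected the distance between C2 and C6 to be already contracted there, though still longer than a finished single bond.

B: Geometry before energy, then. Where does the new bond stand?

A: The calculation gives C2-C6 at 1.98 Å at the transition state, and then C2-C6 at 1.47 Å at the product end of the path.

B: A length alone says nothing about bonding. What do the bond orders show?

A: A word on terms: by bond order is meant the Wiberg bond order in the IAO basis, by charge the IAO charge, at B3LYP-D3(BJ)/def2-SVP. With that, the calculation gives a bond order of 0.44 for C2-C6 at the transition state, and C2-C6 has made 39% of its change in bond order.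

B: And the three bonds of the carbon chain?

A: At the saddle point the calculation finds a bond order of 0.97 for C2-C4, a bond order of 1.60 for C4-C1 and a bond order of 1.02 for C1-C6.

B: Do the two ends of the new bond share charge evenly?

A: For C2 the calculation gives a charge of 0.17 e on C2 at the reactant end of the path and a charge of 0.38 e on C2 at the transition state. For C6 it gives a charge of -0.17 e on C6 at the reactant end of the path and a charge of -0.31 e on C6 at the transition state.

B: Any intermediate along the way?

A: According to the calculation, the path runs in one stage.

B: Now the energies. On what footing?

A: On the convention: what follows is electronic energy at ωB97M-V/def2-TZVP on geometries from B3LYP-D3(BJ)/def2-SVP in the gas phase wherever nothing else is named, with each barrier counted from the minimum at the reactant end of the path. The calculation finds a reaction energy of 62.5 kcal/mol in electronic energy between the minima at the two ends of the path at ωB97M-V/def2-TZVP//B3LYP-D3(BJ)/def2-SVP in the gas phase.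

B: And the climb itself?

A: It comes out as a barrier of 87.0 kcal/mol in electronic energy above the minimum at the reactant end of the path at ωB97M-V/def2-TZVP//B3LYP-D3(BJ)/def2-SVP in the gas phase.

B: Go through the guesses one at a time. The distance?

A: On the forming bond, the blind forecast of 2.05 Å for C2-C6 at the transition state came out 0.07 Å too long, which counts as a hit.

B: The character of the transition state?

A: On its position along the path, the blind forecast that the transition state would be late does not hold: this is an early transition state.

B: And the height?

A: On the barrier, the blind forecast of 72.0 kcal/mol for the barrier in electronic energy above the minimum at the reactant end of the path at ωB97M-V/def2-TZVP//B3LYP-D3(BJ)/def2-SVP in the gas phase came out 15.0 kcal/mol too low.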